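Bonds to track in `C[C:5]1=[CH:10][CH2:9][C:7](c2ncco2)=[CH:11][CH2:1]1>>C[c:5]1[cH:10][cH:9][c:7](-c2ncco2)[cH:11][cH:1]1.[H][H]`: H9-H1 has to form, H9-C9 and C1-H1 have to break. As drawn, from left to right, this step is a loss of dihydrogen from a cyclohexa-1,4-diene to an arene.

Reactant first: a six-membered carbon ring with two ring methylene carbons, C9 and C1, opposite each other. C9 carries H9 and one further hydrogen; C1 carries H1 and one further hydrogen. The ring bonds C9-C10, C9-C7, C5-C1 and C1-C11 are drawn single, C10-C5 and C11-C7 double. Next door to C1 stands C5, which bears a methyl group. Next door to C9 stands C7, which bears an oxazole ring, joined through the oxazole carbon that lies between its nitrogen and oxygen. C10 and C11 each carry one hydrogen. Products: dihydrogen, made up of H9 and H1, and a benzene ring in which C9 and C1 each keep one hydrogen. The methyl group on C5 and the oxazole on C7 stand opposite each other on that benzene ring.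

Every structure stays as optimised in the gas phase; a solvent model changes the energy alone; the barriers told here are electronic energies, all at B3LYP-D3(BJ)/def2-SVP; every barrier is taken from the reactant at its lowest located minimum. For this step the calculation gives a barrier of 47.2 kcal/mol in the gas phase and of 47.0 kcal/mol in a conductor-like polarizable continuum model of acetonitrile: the change of medium shifts the barrier by -0.2 kcal/mol. Across the 117 steps counted in this class, the shifts centre on a median of -0.3 kcal/mol, with eight of ten inside -0.5 kcal/mol to -0.1 kcal/mol; this step, itself counted, lies within that span. When a further step of the class is taken up, the barrier in the conductor-like model of acetonitrile is estimated as the one in the gas phase less 0.3 kcal/mol, in most cases within 0.2 kcal/mol, the farthest that the span runs from its median; the margin tells how well the one medium's barrier can stand in for the other's, nothing on the continuum model's accuracy; at 0.2 kcal/mol the margin is over half of the median's 0.3 kcal/mol: the rule says which way the barrier shifts rather than how far. This step's barrier by the rule is 47.2 kcal/mol less 0.3 kcal/mol, which is 46.9 kcal/mol, beside 47.0 kcal/mol computed in the conductor-like model of acetonitrile, a distance of 0.1 kcal/mol, inside the margin; without the 0.3 kcal/mol of the rule the gap is 0.2 kcal/mol.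

How often such an estimate holds was counted on some computed cases of the class; for further cases it may hold less often.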